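`CC(=O)/[CH:10]=[N+:4](/C)[CH2-:3].O=[N+]([O-])[CH:7]=[CH2:5]`

How high are the barriers when one ylide meets four different alkenes, and what changes along with them?

Let us take it slowly and begin with the drawings, since everything else grows from them. The ylide is the same in every member: `CC(=O)/[CH:10]=[N+:4](/C)[CH2-:3]`. C10 carries the acetyl group, N4 carries a methyl group and a formal positive charge, and C3 is a methylene end with a formal negative charge.

The alkene partner has a methylene end, C5, and a second carbon, C7, which bears the group that varies. Here are the four partners in turn: the nitro member `[CH2:5]=[CH:7][N+](=O)[O-]`, the cyanomethyl member `[CH2:5]=[CH:7]CC#N`, the methylseleno member `[CH2:5]=[CH:7][Se]C` and the trifluoromethyl member `[CH2:5]=[CH:7]C(F)(F)F`. You can sort them by the atom attached to C7. In the nitro and methylseleno members that atom is a heteroatom, nitrogen in one and selenium in the other. In the cyanomethyl and trifluoromethyl members it is a carbon. In the cyanomethyl member that carbon is a methylene standing between C7 and the cyano group, and in the trifluoromethyl member it bears three fluorines.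

Now look at the whole reaction, drawn here for the nitro member: `CC(=O)/[CH:10]=[N+:4](/C)[CH2-:3].O=[N+]([O-])[CH:7]=[CH2:5]>>CC(=O)[C@@H:10]1[N:4](C)[CH2:3][C@@H:7]([N+](=O)[O-])[CH2:5]1`. Two bonds form, C10-C5 and C3-C7, while C5-C7 and C10-N4 each drop to a single bond. The product is a five-membered ring with one nitrogen in it.

What could one forecast from the structures alone? The ylide would be expected to react most easily with an electron-poor alkene. The forecaster reasoned that the nitro group would pull down the empty orbital of the alkene the most and give by far the lowest barrier. The forecaster expected that the trifluoromethyl member would come second because its group would withdraw only inductively. The forecaster judged that the methylseleno member would come third, with a weak donor that should raise the filled orbital of the alkene and ease its distortion. The forecaster reasoned that the cyanomethyl member would have the highest barrier because its methylene would insulate the cyano group from the double bond.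

Unless something else is named, an energy here is an electronic energy at ωB97M-V/def2-TZVP on geometries from B3LYP-D3(BJ)/def2-SVP in the gas phase, and a barrier is counted from the separated molecules.

Now the barriers themselves. The blind forecast that the barriers would rise in the order the nitro member, the trifluoromethyl member, the methylseleno member and the cyanomethyl member holds as far as the calculation tells them apart: in rising order of the barrier in electronic energy above the separated molecules at ωB97M-V/def2-TZVP//B3LYP-D3(BJ)/def2-SVP in the gas phase: the nitro member, -5.0 kcal/mol; the trifluoromethyl member, 0.1 kcal/mol; the methylseleno member, 3.7 kcal/mol, and the cyanomethyl member, 4.4 kcal/mol, about the same. The calculation gives a range of 9.4 kcal/mol between the lowest and the highest value of the barrier in electronic energy above the separated molecules at ωB97M-V/def2-TZVP//B3LYP-D3(BJ)/def2-SVP in the gas phase in the series.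

Does the reaction energy go along with the barrier here?

In rising order of the reaction energy in electronic energy between the separate, relaxed molecules of the two sides at ωB97M-V/def2-TZVP//B3LYP-D3(BJ)/def2-SVP in the gas phase: the trifluoromethyl member, -59.1 kcal/mol, and the nitro member, -58.9 kcal/mol, about the same; the cyanomethyl member, -57.1 kcal/mol, and the methylseleno member, -56.3 kcal/mol, about the same.

Among the four members, in every pair that differs in both, the lower barrier in electronic energy above the separated molecules at ωB97M-V/def2-TZVP//B3LYP-D3(BJ)/def2-SVP in the gas phase goes with the lower reaction energy between the separate, relaxed molecules of the two sides; in one further pair the barrier differs though the reaction energy does not.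

Next come the distances at the transition state.

In rising order of the length of C3-C7 at the transition state: the cyanomethyl member, 2.24 Å; the methylseleno member, 2.28 Å; the trifluoromethyl member, 2.32 Å; the nitro member, 2.45 Å.

Among the four members, in every pair that differs in both, the lower barrier in electronic energy above the separated molecules at ωB97M-V/def2-TZVP//B3LYP-D3(BJ)/def2-SVP in the gas phase goes with the longer C3-C7 distance at the transition state.

The other new bond comes next. In rising order of the length of C10-C5 at the transition state: the nitro member, 2.24 Å; the trifluoromethyl member, 2.41 Å, and the methylseleno member, 2.42 Å, and the cyanomethyl member, 2.43 Å, about the same.

One more quantity remains. The bond orders are of Wiberg's kind, in the IAO basis, at B3LYP-D3(BJ)/def2-SVP.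

How far has each new bond come in each member? C10-C5 stands at 31% of its change in bond order at the transition state of the nitro member, and C3-C7 stands at 20% of its change in bond order. C10-C5 stands at 28% of its change in bond order at the transition state of the cyanomethyl member, and C3-C7 stands at 37% of its change in bond order. Then C10-C5 stands at 26% of its change in bond order at the transition state of the methylseleno member, and C3-C7 stands at 33% of its change in bond order. C10-C5 stands at 26% of its change in bond order at the transition state of the trifluoromethyl member, and C3-C7 stands at 30% of its change in bond order. At the transition state of the trifluoromethyl member, C3-C7 and C10-C5 are about equally far along. Across the series, the transition state is early in all four members.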